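Let us put the step on the board: `c1c(F)ccc(c1)/[N:7]=[CH:5]/c1cnc(nc1)-c1ccco1.C1CC[N:6]([C:4]2CCOC[CH:2]=2)[C@@H]1[C:11](=O)[OH:3]>>[NH:7]([C@H:5]([C@H:2]1COCC/[C:4]1=[N+:6]1\CCC[C@H]1[C:11](=O)[O-:3])c1cnc(nc1)-c1ccco1)c1ccc(cc1)F`. On the left, C5 carries the pyrimidine ring with its furan substituent, and its neighbour N7 carries the fluorophenyl ring. In the pyranone proline enamine, C2 is a ring carbon bearing one hydrogen, and next to it C4 carries N6, the proline nitrogen. The proline ring bears the carboxylic acid group, with H3 on O3. Two bonds form, C5-C2 and N7-H3, and H3-O3 breaks. C4-C2 drops to a single bond, N6-C4 becomes double, and N7-C5 becomes a single bond. The product carries a positive charge on N6 and a negative charge on O3.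

The step is an addition of a proline enamine to an imine.

How high is the saddle point of this step? Is that height one number, or several? Which kind of energy do we write down, and where do we put its zero?

We need a convention for the board: the measure is gas-phase electronic energy, from the isolated molecules, unless noted. Both energies and geometries were produced by OrbMol v2, which is a neural network potential. For this saddle point the calculation yields a barrier of 5.7 kcal/mol, in electronic energy, above the separated molecules. The barrier is that of one starting conformer.

Now we change the kind of energy, and the column to fill is free energy. Treating low modes after Grimme means that each vibration's entropy lies between that of a harmonic oscillator and that of a free rotor, the softer the vibration the closer to the rotor, while zero-point energy and enthalpy stay harmonic. The free-energy entry on the board is a barrier of 23.6 kcal/mol, in free energy (1 atm, 298 K, low modes treated after Grimme), above the separate molecules. Free energy instead of electronic energy raises the barrier from the separate molecules by 17.9 kcal/mol.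

Now the zero of the count. For two partners we have two zeros to write down: the isolated molecules and the pair that they form. From the complex of the two partners the electronic barrier is 11.6 kcal/mol higher than from the isolated molecules. With the second zero we write a barrier of 17.3 kcal/mol, in electronic energy, above the partners' complex. Beside it goes a barrier of 19.3 kcal/mol, in free energy, above the two partners' complex.

And where does the step lead? The step has a reaction energy of 5.7 kcal/mol, in electronic energy, between the two end minima (the zero here is the complex, not the separated molecules). The potential approximates ωB97M-V with def2-TZVPD. A shift fitted to DFT on steps of this kind lowered the energy of the saddle point by three tenths of a kcal/mol. Electronic energies include no zero-point energy, and a hydrogen moves in this step.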